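`Clc1ccc([N:2]=[N+:7]=[N-:6])cc1.C[C:4]([N+](=O)[O-])=[CH2:5]`

One group changes: the 4-chlorophenyl on N2 of the azide `[N-]=[N+]=Nc1ccc(Cl)cc1` is swapped for the methyl of `CN=[N+]=[N-]`, and the partner `C=C(C)[N+](=O)[O-]` stays as it is. Each azide joins the carbon-carbon double bond of that partner, and the 4-chlorophenyl case draws like this: `Clc1ccc([N:2]=[N+:7]=[N-:6])cc1.C[C:4]([N+](=O)[O-])=[CH2:5]>>C[C@:4]1([N+](=O)[O-])[N:6]=[N:7][N:2](c2ccc(Cl)cc2)[CH2:5]1`. Two bonds form, N2-C5 and N6-C4. C5-C4 drops to a single bond, and N2-N7 drops to a single bond. The three nitrogens and the two carbons end up in a five-membered ring. The swapped group sits directly on N2, an atom that gains a bond. The nitro group sits on C4, the carbon that bonds to N6, at the other end of the azide.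

A chemist holding these two reagents has some plain questions. How high is the barrier with each group on N2? Does the swap show up at N2-C5, the bond right next to the group, or at N6-C4, across the azide?

Energies come in here: the level is ωB97M-V/def2-TZVP//B3LYP-D3(BJ)/def2-SVP in the gas phase and the energies are given in electronic energy, unless something else is named; a barrier is counted from the separated molecules. Going through the pair, the calculation finds that from the methyl member to the 4-chlorophenyl member the barrier in electronic energy above the separated molecules at ωB97M-V/def2-TZVP//B3LYP-D3(BJ)/def2-SVP in the gas phase goes up by 1.4 kcal/mol, from 15.2 kcal/mol to 16.6 kcal/mol. Beside that stands a second pair of barriers: the barrier in electronic energy above the separated molecules at B3LYP-D3(BJ)/def2-SVP in the gas phase for the methyl member, 10.1 kcal/mol, is lower than that for the 4-chlorophenyl member, 11.6 kcal/mol.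

For the transition states, where the reacting atoms form a ring of five atoms, by bond order is meant the Wiberg bond order in the IAO basis, by charge the IAO charge, at B3LYP-D3(BJ)/def2-SVP. Start with N2-C5, the new bond on the atom that carries the swapped group. The two members are about the same in the N2-C5 distance, the charge on N2, the charge on N6, the charge on C5 and the charge on C4, all at the transition state. Then comes N6-C4, the bond that closes on the carbon with the nitro group. N6-C4 at the transition state of the methyl member, 2.27 Å, is longer than that bond at the transition state of the 4-chlorophenyl member, 2.19 Å.

Now set the two new bonds against each other inside each member. N6-C4 at the transition state of the 4-chlorophenyl member, 2.19 Å, is longer than N2-C5, 2.04 Å, and N6-C4 at the transition state of the methyl member, 2.27 Å, is longer than N2-C5, 2.03 Å. How far along the path do these structures stand? The transition state is early in both members.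

Where does each reaction end, once the ring is closed? Computed for the finished rings, the reaction energy in electronic energy between the separate, relaxed molecules of the two sides at ωB97M-V/def2-TZVP//B3LYP-D3(BJ)/def2-SVP in the gas phase for the methyl member, -30.8 kcal/mol, is lower than that for the 4-chlorophenyl member, -29.6 kcal/mol.

Does the barrier go along with the N6-C4 distance at the transition state?

In this pair the lower barrier in electronic energy above the separated molecules at ωB97M-V/def2-TZVP//B3LYP-D3(BJ)/def2-SVP in the gas phase goes with the longer N6-C4 distance at the transition state.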